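`[CH:6]#[N+:9][NH-:4].CN(C)[CH:5]=[CH2:2]`

Let us start with the bonds. C6-C5 forms and N4-C2 forms, and these are the two new bonds that join `[CH:6]#[N+:9][NH-:4]` to `[CH2:2]=[CH:5]N(C)C`. In the drawn structures C6-N9 drops to a double bond and C5-C2 drops to a single bond. C5 carries the dimethylamino group, C2 is the methylene end, and the product `CN(C)[C@@H]1C=NNC1` is a ring of five atoms.

We have one saddle point on the board. How high does it stand, and what do we mean when we say so? Which kind of energy do we quote? We need a convention here: what follows is electronic energy at ωB97M-V/def2-TZVP on geometries from B3LYP-D3(BJ)/def2-SVP in the gas phase wherever nothing else is named, with each barrier counted from the separated molecules.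

For the bare climb the calculation finds a barrier in electronic energy above the separated molecules at ωB97M-V/def2-TZVP//B3LYP-D3(BJ)/def2-SVP in the gas phase that comes to 12.7 kcal/mol. That is our starting number, and now we walk through the corrections one at a time.

Zero-point energy is the vibrational energy that a molecule keeps even in its lowest quantum state. What does it do to our climb? In the frequency calculation, going from electronic energy to electronic energy with zero-point energy at B3LYP-D3(BJ)/def2-SVP in the gas phase raises the barrier, counted from the separated molecules, by 1.7 kcal/mol. With that correction in place we have a barrier in electronic energy with zero-point energy above the separated molecules at ωB97M-V/def2-TZVP//B3LYP-D3(BJ)/def2-SVP in the gas phase that comes to 14.4 kcal/mol.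

Next comes the enthalpy. Here going from electronic energy to enthalpy at B3LYP-D3(BJ)/def2-SVP in the gas phase moves the barrier, counted from the separated molecules, by 0.8 kcal/mol, which counts as about the same. On the board we write a barrier in enthalpy above the separated molecules at ωB97M-V/def2-TZVP//B3LYP-D3(BJ)/def2-SVP in the gas phase that comes to 13.5 kcal/mol.

Now the free energy, where two molecules become one saddle point. How does the number respond? We find that going from electronic energy to free energy (harmonic, 1 atm) at B3LYP-D3(BJ)/def2-SVP in the gas phase raises the barrier, counted from the separated molecules, by 13.1 kcal/mol. The same saddle point now carries a barrier in free energy (harmonic, 1 atm) above the separated molecules at ωB97M-V/def2-TZVP//B3LYP-D3(BJ)/def2-SVP in the gas phase that comes to 25.8 kcal/mol.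

Then the standard state. What happens when we change it and leave everything else alone? The computed answer is a barrier in free energy (harmonic, 1 M) above the separated molecules at ωB97M-V/def2-TZVP//B3LYP-D3(BJ)/def2-SVP in the gas phase that comes to 23.9 kcal/mol.

Last, the soft vibrations. With the other treatment of the low modes we write down a barrier in free energy (low modes after Grimme, 1 atm) above the separated molecules at ωB97M-V/def2-TZVP//B3LYP-D3(BJ)/def2-SVP in the gas phase that comes to 26.2 kcal/mol.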